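On seeing `CCC[C:1]([CH:5]=[CH2:3])=[CH2:9].C[C:8]#[C:6]C#N>>CCC[C:1]1=[CH:5][CH2:3][C:6](C#N)=[C:8](C)[CH2:9]1` the forecaster reasoned that the cyano group on C6 should polarise the triple bond and that the methyl group on C8 should donate mildly. As drawn, from left to right, this step is a Diels-Alder reaction with an alkyne as the dienophile. Partner A is `[CH2:3]=[CH:5][C:1](=[CH2:9])CCC`, which bears C1, C3, C5 and C9, and partner B is `C[C:8]#[C:6]C#N`, which bears C6 and C8.

In the drawing, C1 carries the propyl group, C9 is joined to C1 and C3 is joined to C5, so C3 and C9 are the two open ends of the four-carbon chain of partner A. C6 carries the cyano group and C8 carries the methyl group. Two bonds form, C3-C6 and C9-C8, and they close the six-membered ring of `CCC[C:1]1=[CH:5][CH2:3][C:6](C#N)=[C:8](C)[CH2:9]1`. In that ring C5-C1 rises to a double bond, while C3-C5 and C1-C9 each drop to a single bond. The triple bond C6-C8 drops to a double bond.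

The forecaster expected the cyano group to lower the acceptor orbital of partner B and the propyl group to raise the donor orbital of partner A. It reasoned that the linear carbons of the triple bond must bend and that a single cyano group should give moderate activation. From these considerations the forecaster inferred a figure for the barrier.

The two forming bonds called for a separate judgement. The forecaster mistook C6 for the more electrophilic end of the triple bond, which is in fact C8, the carbon farther from the cyano group, and judged C9 to be the more nucleophilic end of partner A. The forecaster argued that the methyl group on C8 and the substituted neighbour of C9 should hold that end back. The forecaster expected C9-C8 to be the longer and less formed bond and C3-C6 the shorter and more developed one. The forecaster reasoned that making two sigma bonds from pi bonds should be strongly exothermic and that the transition state should lie on the early side.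

The height of the climb comes first. Unless something else is named, barriers are counted from the separated molecules and given in electronic energy, in the gas phase, at ωB97M-V/def2-TZVP//B3LYP-D3(BJ)/def2-SVP. Level after level on the same structures (the saddle point and the minima on both sides, from B3LYP-D3(BJ)/def2-SVP), the barrier in electronic energy above the separated molecules in the gas phase reads 16.3 kcal/mol at B3LYP-D3(BJ)/def2-SVP, 23.5 kcal/mol at B3LYP/6-31G(d), 16.3 kcal/mol at PBE0-D3(BJ)/def2-TZVP, 22.7 kcal/mol at ωB97X-D/def2-TZVP and 21.9 kcal/mol at ωB97M-V/def2-TZVP. The blind forecast of 21.0 kcal/mol for the barrier in electronic energy above the separated molecules at ωB97M-V/def2-TZVP//B3LYP-D3(BJ)/def2-SVP in the gas phase turned out 0.9 kcal/mol too low, which counts as a hit.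

One further check concerns the medium. Going from the gas phase to the SMD (solvation model based on density) continuum model of acetonitrile at B3LYP-D3(BJ)/def2-SVP, in electronic energy, moves the barrier, counted from the separated molecules, by 0.7 kcal/mol: the two values count as about the same. The balance of the whole step comes to a reaction energy of -65.8 kcal/mol between the separate, relaxed molecules of the two sides, in electronic energy at ωB97M-V/def2-TZVP//B3LYP-D3(BJ)/def2-SVP in the gas phase. A second look divides the climb into its parts. The 15.2 kcal/mol of electronic energy to distort partner A, the 15.5 kcal/mol of electronic energy to distort partner B and the electronic interaction energy of -14.4 kcal/mol between them add up to the barrier of 16.3 kcal/mol in electronic energy above the separated molecules at B3LYP-D3(BJ)/def2-SVP in the gas phase. The orbitals of the separate partners offer two pairings, and the gap from the HOMO of partner A to the LUMO of partner B at B3LYP-D3(BJ)/def2-SVP, 5.2 eV, is smaller than the gap from the HOMO of partner B to the LUMO of partner A at B3LYP-D3(BJ)/def2-SVP, 7.2 eV.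

Now the geometry of the saddle point. The path has a single stage. The optimised structure has C3-C6 measuring 2.45 Å at the transition state. The forecast of 2.17 Å for C3-C6 turned out 0.28 Å too short. The other new bond has C9-C8 measuring 2.18 Å. The forecast of 2.33 Å for C9-C8 turned out 0.15 Å too long, which counts as a hit.

The electronic structure comes last. The bond orders are of Wiberg's kind, in the IAO basis and the charges are IAO charges, at B3LYP-D3(BJ)/def2-SVP. The two new bonds stand at a C3-C6 bond order of 0.22 at the transition state and a C9-C8 bond order of 0.35. Within the old framework the calculation finds a C5-C1 bond order of 1.28, a C3-C5 bond order of 1.64 and a C1-C9 bond order of 1.51. The former triple bond stands at a C6-C8 bond order of 2.31. C3-C6 stands at 22% of its change in bond order, and C9-C8 stands at 34% of its change in bond order. The forecast that C9-C8 would be the longer and less formed bond does not hold: it is the shorter and more developed one. The two forming bonds have made 28% of their change in bond order on average. On the position of the saddle point along the path, the blind forecast that the transition state would be early holds: the saddle point is early.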